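`C[C:4](C(F)(F)F)=[CH2:3].Fc1c(F)c(F)c([C:1](=[O:9])[O:6][OH:8])c(F)c1F>>C[C@@:4]1(C(F)(F)F)[CH2:3][O:8]1.Fc1c(F)c(F)c([C:1]([OH:9])=[O:6])c(F)c1F`

`C[C:4](F)=[CH2:3].Fc1c(F)c(F)c([C:1](=[O:9])[O:6][OH:8])c(F)c1F>>C[C@:4]1(F)[CH2:3][O:8]1.Fc1c(F)c(F)c([C:1]([OH:9])=[O:6])c(F)c1F`

One class holds both reactions shown: taken from left to right as drawn, either one is an epoxidation of an alkene by a peracid (the Prilezhaev reaction).

The single change between the two reactions is one group: a trifluoromethyl group in the trifluoromethyl member, a fluorine atom in the fluoro member. On the left-hand side of each stand an alkene and a peracid. The alkene has a methylene end, C3, double-bonded to C4, and C4 bears a methyl group and the changed group. The peracid carries a pentafluorophenyl ring on C1; C1 has a double bond to O9 and a single bond to O6, O6 is joined to O8, and O8 bears H8. On the right-hand side stand an epoxide, a three-membered ring of two carbons and one oxygen, and a carboxylic acid. The same bonds change in both members. C3-O8 and C4-O8 form and close the ring, and H8-O9 forms in the acid. O8-H8 and O8-O6 break. C3-C4 drops to a single bond, C1-O9 drops to a single bond, and O6-C1 rises to a double bond. The changed group sits directly on an atom whose bonds change: C4 is an alkene carbon on the left-hand side and a ring carbon on the right-hand side. In the fluoro member the fluorine atom is itself bonded to C4; in the trifluoromethyl member the carbon of the group is bonded to C4, and its three fluorine atoms stand one bond further off.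

The four reaction energies are electronic energies, computed for the gas phase; the four numbers rest on the structures optimised at B3LYP-D3(BJ)/def2-SVP; one definition serves both members: right-hand side less left-hand side, taken between the separate, relaxed molecules of the two sides; lower means more negative or less positive, and a lower member is named only where the two differ by more than 1.0 kcal/mol.

The trifluoromethyl member's reaction energy at B3LYP-D3(BJ)/def2-SVP amounts to -49.6 kcal/mol, the fluoro member's to -53.1 kcal/mol: a difference of 3.5 kcal/mol, and the fluoro member lies lower.

For the reaction energy at ωB97M-V/def2-TZVP the calculation returns -51.2 kcal/mol for the trifluoromethyl member and -54.6 kcal/mol for the fluoro member: the fluoro member is lower in reaction energy by 3.4 kcal/mol.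

Run the fluoro member's reaction forwards and the trifluoromethyl member's backwards, on paper: the energy of that exchange is the fluoro member's reaction energy less the trifluoromethyl member's.

On going from B3LYP-D3(BJ)/def2-SVP to ωB97M-V/def2-TZVP the reaction energy of the trifluoromethyl member shifts by -1.6 kcal/mol, the one of the fluoro member by -1.5 kcal/mol; the difference was -3.5 kcal/mol and becomes -3.4 kcal/mol: a change of 0.1 kcal/mol.

For this class the count runs over 570 pairs, which draw on 412 reactions: this change of level shifts a reaction energy by 1.8 kcal/mol and the difference within a pair by 0.2 kcal/mol, median sizes; in eight pairs out of ten the difference changes by at most 0.5 kcal/mol; ranking is possible at B3LYP-D3(BJ)/def2-SVP for 314 pairs: at ωB97M-V/def2-TZVP the ranking comes out the same in 289, opposite in none, too close to call in 25; this pair was itself counted.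

Given a further pair from this class, the difference at B3LYP-D3(BJ)/def2-SVP is kept as the estimate at ωB97M-V/def2-TZVP, with 0.5 kcal/mol either way covering eight cases out of ten; the lower member stays the lower in 289 of 314 pairs that can be ranked; one reaction energy alone shifts by 1.8 kcal/mol in the median, at least double the 0.2 kcal/mol of a difference; agreement between the two settings is counted; the accuracy of either level is a separate matter.

The rule, applied to this pair, misses by 0.1 kcal/mol, within the 0.5 kcal/mol allowed; and the fluoro member keeps the lower reaction energy from B3LYP-D3(BJ)/def2-SVP to ωB97M-V/def2-TZVP.

How often such an estimate holds was counted on some computed cases of the class; for further cases it may hold less often.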